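The structures as drawn, `C=C[N:9]=[N+:6]=[N-:3].CC[C:4](C)=[CH2:5]>>C=C[N:9]1[N:6]=[N:3][CH2:5][C@:4]1(C)CC`, place a vinyl group on N9 of the azide and both a methyl and an ethyl group on C4 of the alkene, while C5 next to it is a methylene end with two hydrogens. As drawn, from left to right, this step is a 1,3-dipolar cycloaddition of an azide to an alkene. The azide, `C=C[N:9]=[N+:6]=[N-:3]`, is an unbranched chain of three nitrogens, N9, N6 and N3, with the vinyl group attached at N9 and N3 as the free end. As drawn, N6 carries a formal positive charge, N3 a formal negative charge and N9 none, and double bonds join N9 to N6 and N6 to N3. The alkene, `[CH2:5]=[C:4](C)CC`, has its one double bond between C4 and C5. C4 carries no hydrogen, and C5 carries no carbon substituent. The drawing pairs the two ends of the nitrogen chain with the two alkene carbons: N9 meets the substituted carbon C4, and N3 meets the methylene carbon C5. Two bonds form, N9-C4 and N3-C5. N9-N6 drops to a single bond, and C4-C5 drops to a single bond. N6-N3 is drawn as a double bond on both sides of the arrow. N6, in the middle of the chain, is joined to neither alkene carbon. The product, `C=C[N:9]1[N:6]=[N:3][CH2:5][C@:4]1(C)CC`, holds a new ring of five atoms and carries no formal charge. N9 now bears the vinyl group, N6 and C4, and N3 now bears C5. C4 now bears N9 beside C5 and its methyl and ethyl groups, and it is drawn as a stereocentre of one configuration. Gas phase, electronic energies, barriers from the separated molecules; the geometries come from B3LYP-D3(BJ)/def2-SVP. At B3LYP/def2-SVP this step's barrier is 20.6 kcal/mol, at B3LYP-D3(BJ)/def2-SVP 13.6 kcal/mol: a move by -7.0 kcal/mol. For that change the class's median is -7.8 kcal/mol over 443 steps computed alike; eight of ten lie between -9.4 kcal/mol and -6.3 kcal/mol; this step lies inside that span. What to allow for on a next step of this class computed alike: 1.6 kcal/mol around the barrier at B3LYP/def2-SVP with the class's median added, as in eight of ten or more of these steps. For this step the sum is 12.8 kcal/mol and the barrier at B3LYP-D3(BJ)/def2-SVP 13.6 kcal/mol: 0.8 kcal/mol apart, within the allowance.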